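Two small molecules meet in this case, and the groups on their reacting atoms can be read straight from the drawings. In the azide `C[N:1]=[N+:4]=[N-:8]` a methyl group sits on N1, at one end of the chain N1, N4, N8, while N8 at the other end carries no substituent. In the alkyne `Fc1cc(F)cc(C[C:6]#[CH:3])c1` the triple bond joins C3, which bears a hydrogen, to C6, which bears a methylene group. That saturated carbon links C6 to a benzene ring carrying two fluorine atoms. Each end of the azide can reach each end of the alkyne, and a five-membered ring closes either way. On the substituted carbon at terminal nitrogen path the new bonds are N1-C3 and N8-C6, and the product is `C[n:1]1[cH:3][c:6](Cc2cc(F)cc(F)c2)[n:8][n:4]1`. On the substituted carbon at substituted nitrogen path the new bonds are N1-C6 and N8-C3, and the product is `Cn1nncc1Cc1cc(F)cc(F)c1`, where the carbon bearing the difluorobenzyl group stands next to the nitrogen bearing the methyl group.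

The forecaster reasoned that the saturated link would keep the fluorinated ring out of conjugation with the triple bond. It reasoned that the alkyne would be close to unpolarized. The forecaster mistakenly assumed that N8 would be the nucleophilic end of the azide and that N1 would be the electrophilic end, when in an azide the substituted nitrogen is the nucleophilic end and the terminal nitrogen the electrophilic one. It judged that C6 would be the better acceptor site. On that mistaken view of the azide, matching these ends should pair N8 with C6 and N1 with C3. The forecaster thought that the methyl group and the difluorobenzyl group would get in each other's way on the other path. The forecaster expected that the substituted carbon at terminal nitrogen path would have the lower barrier. The forecaster judged that both effects would be small and guessed a figure for the gap between the barriers.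

Unless the sentence names something else, read every energy as electronic energy at ωB97M-V/def2-TZVP on geometries from B3LYP-D3(BJ)/def2-SVP in the gas phase and every barrier as measured from the separated molecules. As for the order of the two barriers, the blind forecast that the substituted carbon at terminal nitrogen path would have the lower barrier does not hold: the barrier in electronic energy above the separated molecules at ωB97M-V/def2-TZVP//B3LYP-D3(BJ)/def2-SVP in the gas phase on the substituted carbon at terminal nitrogen path, 20.1 kcal/mol, is higher than that on the substituted carbon at substituted nitrogen path, 18.1 kcal/mol. The blind forecast of 1.5 kcal/mol for the gap by which the substituted carbon at terminal nitrogen path would lie below the other, both barriers taken in electronic energy above the separated molecules at ωB97M-V/def2-TZVP//B3LYP-D3(BJ)/def2-SVP in the gas phase, came out 3.5 kcal/mol too large.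

In this pair, the barrier in electronic energy above the separated molecules at ωB97M-V/def2-TZVP//B3LYP-D3(BJ)/def2-SVP in the gas phase of the substituted carbon at substituted nitrogen path lies 2.0 kcal/mol below that of the substituted carbon at terminal nitrogen path. The substituted carbon at substituted nitrogen path is favoured over the substituted carbon at terminal nitrogen path, of the paths computed.

Next come the saddle points themselves. On each path the reacting atoms form a ring of five atoms at the transition state, and the question is how far each new bond has come. The charges are IAO charges and the bond orders are of Wiberg's kind, in the IAO basis, at B3LYP-D3(BJ)/def2-SVP. N1-C3 has made 22% of its change in bond order at the transition state of the substituted carbon at terminal nitrogen path, and N8-C6 has made 21% of its change in bond order. At the transition state of the substituted carbon at terminal nitrogen path, N1-C3 and N8-C6 are about equally far along. Turning to the other path, N1-C6 has made 21% of its change in bond order at the transition state of the substituted carbon at substituted nitrogen path, and N8-C3 has made 24% of its change in bond order. At the transition state of the substituted carbon at substituted nitrogen path, N8-C3 and N1-C6 are about equally far along. The transition state is early in both paths.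

The charges at the two saddle points can be set beside each other atom by atom. At the unsubstituted end of the azide, the charge on N8 at the transition state of the substituted carbon at terminal nitrogen path, -0.18 e, and that at the transition state of the substituted carbon at substituted nitrogen path, -0.17 e, are about the same. N1 shows a charge of -0.19 e on N1 at the transition state of the substituted carbon at terminal nitrogen path beside a charge of -0.21 e on N1 at the transition state of the substituted carbon at substituted nitrogen path. The alkyne carbon C3 has a charge of -0.20 e on C3 at the transition state of the substituted carbon at terminal nitrogen path beside a charge of -0.22 e on C3 at the transition state of the substituted carbon at substituted nitrogen path. Its neighbour C6 has a charge of -0.04 e on C6 at the transition state of the substituted carbon at terminal nitrogen path beside a charge of -0.01 e on C6 at the transition state of the substituted carbon at substituted nitrogen path.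

For the two ring products, the reaction energy in electronic energy between the separate, relaxed molecules of the two sides at ωB97M-V/def2-TZVP//B3LYP-D3(BJ)/def2-SVP in the gas phase on the substituted carbon at terminal nitrogen path, -76.2 kcal/mol, and that on the substituted carbon at substituted nitrogen path, -76.4 kcal/mol, are about the same. One further pair of barriers completes the comparison: the barrier in electronic energy above the separated molecules at B3LYP-D3(BJ)/def2-SVP in the gas phase on the substituted carbon at substituted nitrogen path, 12.1 kcal/mol, is lower than that on the substituted carbon at terminal nitrogen path, 14.3 kcal/mol.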